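`FC(F)(F)c1cccc([C:8]#[N+:1][O-:7])c1.O=C[C:5](Cl)=[CH2:6]`

The ring in which the bonds change has five atoms, C8, N1, O7, C5 and C6, and the reaction as drawn carries their labels: `FC(F)(F)c1cccc([C:8]#[N+:1][O-:7])c1.O=C[C:5](Cl)=[CH2:6]>>O=C[C@:5]1(Cl)[O:7][N:1]=[C:8](c2cccc(C(F)(F)F)c2)[CH2:6]1`. The step drawn here, read from left to right, is a 1,3-dipolar cycloaddition of a nitrile oxide to an alkene.

One partner contributes the chain of C8, N1 and O7. C8 is triply bonded to N1 and carries a benzene ring with a trifluoromethyl group in the meta position; N1 bears a formal positive charge and O7 a formal negative one. The other partner contributes the double bond C6-C5. C6 is a methylene end, and C5 carries a chlorine atom and an aldehyde carbonyl group. Comparing the two sides of the drawing, C8-C6 forms and O7-C5 forms, and these two new bonds close the ring. C6-C5 drops to a single bond, and C8-N1, triple on the left, is drawn double on the right. The drawn product carries no formal charges. The transition state is s-cis: the oxygen of the non-reacting carbonyl group on C5 stands on the same side of its bond to C5 as the double bond C6-C5.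

Two matters stay open in these drawings: where the transition state lies, and how the two new bonds share the path. For the account of the path, the level is B3LYP-D3(BJ)/def2-SVP in the gas phase, the energies are given in electronic energy and a barrier is counted from the complex of the two partners, unless something else is named. Likewise, bond orders are Wiberg bond orders in the IAO basis and charges are IAO charges.

Where on the stretch of bond change does the transition state lie? The transition state lies at 28% of the stretch of the path in which the bonds change. The pairs to watch there are C8 with C6 and O7 with C5, and the point at 28% of the stretch of the path in which the bonds change has an electronic energy at B3LYP-D3(BJ)/def2-SVP in the gas phase of 11.3 kcal/mol above the complex of the two partners, with 2.14 Å for C8-C6 (bond order 0.33), 2.49 Å for O7-C5 (0.15). For the climb to this saddle point, the calculation gives a barrier of 11.3 kcal/mol above the complex of the two partners, in electronic energy at B3LYP-D3(BJ)/def2-SVP in the gas phase. Beside it stands a barrier of 15.6 kcal/mol above the complex of the two partners, in electronic energy at ωB97M-V/def2-TZVP//B3LYP-D3(BJ)/def2-SVP in the gas phase.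

How far have the two forming bonds come at that saddle point? The two forming bonds have made 24% of their change in bond order at the transition state, on average: by that measure (under 40% early, over 60% late) it is early; where it lies on the way, in per cent of the stretch, is another measure. Which of them has come further? C8-C6 is further along than O7-C5 at the transition state.

Do C8-C6 and O7-C5 change together or one after the other? Along the path C8-C6 changes before O7-C5. Placed on the stretch, C8-C6 reaches half of its change at 37% of the stretch of the path in which the bonds change, and O7-C5 reaches half of its change at 67% of that stretch. Along the path the bonds change in one stage.

The two new bonds C8-C6 and O7-C5 are again the ones to read: the point at 97% of the stretch of the path in which the bonds change has an electronic energy at B3LYP-D3(BJ)/def2-SVP in the gas phase of 31.9 kcal/mol below the complex of the two partners, with 1.52 Å for C8-C6 (bond order 0.99), 1.54 Å for O7-C5 (0.86). At 97% of that stretch the path is not yet at its end: the energy there lies 5.8 kcal/mol above the minimum at the product end of the path. The calculation gives a reaction energy of -37.7 kcal/mol between the minima at the two ends of the path, in electronic energy at B3LYP-D3(BJ)/def2-SVP in the gas phase. On the same geometries the more reliable ωB97M-V/def2-TZVP gives this step a reaction energy of -46.3 kcal/mol.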